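How high is the barrier for this step, and what can I read straight from the structure before I touch any energies? Start with the drawing: `[Pd+:5]<-1(<-[P:1](C)(C)C)(<-[CH:2](C#N)=[CH2:3]1)(<-[P:6](C)(C)C)[c:4]1c(ccc(C(=O)Nc2cc3cc[nH]c3cn2)c1)F>>[Pd+:5]<-1(<-[P:1](C)(C)C)(<-[P:6](C)(C)C)[C@H:2]([CH2:3][c:4]21cc(ccc2F)C(=O)Nc1ncc2[nH]ccc2c1)C#N`

The step is the shift of an aryl carbon from cationic palladium to a bound alkene. Going round the metal first, Pd5 is bonded to P1, P6 and C4, and it holds the alkene C2-C3 side-on. The ligands on Pd5 at the start include two trimethylphosphine ligands. A neural network potential named OrbMol v2 produced both energies and geometries. The alkene carries a nitrile group on C2, while C3 is a bare methylene end. C4 belongs to a benzene ring with a fluorine on the carbon next to it and an amide group elsewhere on the ring, and the amide nitrogen leads to a pyridine ring fused to a pyrrole ring. Now for the atoms that move. As drawn, C4-C3 forms, Pd5-C3 breaks, C2-C3 drops from a double to a single bond, Pd5-C2 goes from a dative to a single bond and Pd5-C4 loosens.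

The drawing leaves a few things open, so here are my questions. Which atoms stand across the metal from each other? How does the alkene lie at the start? Does C4 let go of the metal entirely? What about the charge?

At the start C4 stands across Pd5 from P1, at the end C2 from P6; forms with the ligands rearranged were not examined. The alkene starts in the plane of the other ligands, so no turn from an upright form is in the barrier. C4 stays on Pd5 at the end in a looser hold, drawn as an arrow. The whole carries one positive charge in all, and the counterion was left out.

Next, the shape at the three points, carbons first. C4-C3 is 2.61 Å at the start, 2.06 Å in the transition state and 1.51 Å at the end. C2-C3 passes from 1.36 Å through 1.42 Å at the saddle to 1.53 Å. Then the metal and its carbons. Pd5-C4 passes from 2.06 Å at the start to 2.14 Å in the transition structure. At the start Pd5-C3 is 2.40 Å, at the transition state 2.37 Å, at the end 2.82 Å. At the saddle point Pd5-C2 is 2.15 Å, at the end 2.09 Å. Last, the phosphorus atoms. Pd5-P1 goes from 2.41 Å through 2.32 Å in the transition state to 2.26 Å. Pd5-P6 is 2.30 Å at the start, 2.33 Å at the saddle point and 2.41 Å at the end.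

OrbMol v2 imitates ωB97M-V/def2-TZVPD, and a small network trained at this level on similar steps corrected its electronic energies. Back to the opening question, then: how far above the first minimum is the saddle point, and where does the second minimum land? The zero is the starting minimum, in gas-phase electronic energy. The forward step takes a climb of 5.3 kcal/mol to the saddle point. One starting conformer lies behind the barrier. The second minimum sits 22.0 kcal/mol below the first. From there the step reverses with a barrier of 27.3 kcal/mol for the way back.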